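Look at the board with me: `CC(C)/[CH:8]=[N+:7](\C)[CH2-:2].CO[C:4]#[CH:5]>>CO[C:4]1=[CH:5][CH2:2][N:7](C)[C@H:8]1C(C)C`. The forecaster's first thought on seeing this was that the unit running from C2 through N7 to C8 should be a strongly electron-rich dipole with a high-lying filled orbital. As drawn, from left to right, this step is a 1,3-dipolar cycloaddition of an azomethine ylide to an alkyne. Partner A is `[CH2-:2]/[N+:7](C)=[CH:8]/C(C)C`, which bears C2, N7 and C8, and partner B is `[CH:5]#[C:4]OC`, which bears C4 and C5.

Read the drawing before anything else. C2 is a bare methylene end, N7 carries a methyl group and C8 carries the isopropyl group. On the other molecule, C4 carries the methoxy group and C5 carries a hydrogen. Two bonds form, C8-C4 and C2-C5, and a five-membered ring closes.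

Which end should bond to which? The forecaster reasoned that partner A would react as the nucleophile and seek the alkyne carbon with the larger coefficient in the empty orbital. It reasoned that the methoxy group would polarise partner B and make C5 the electrophilic site, which is a mistake: methoxy is a π donor and makes C5 the nucleophilic end. The forecaster assumed that C2 would be the exposed end of partner A. C2-C5 should therefore lead and stand shorter at the transition state. C8-C4 should lag and stand longer.

How high should the barrier be? The forecaster reasoned that an electron-rich partner B would give a less favourable orbital match than an acceptor-substituted alkyne. That should raise the barrier somewhat. It judged that partner A would still be highly reactive. And the look of the transition state? The forecaster expected a strongly exothermic step, and that should place the transition state early with long forming bonds.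

Now to the calculation. What follows is electronic energy at ωB97M-V/def2-TZVP on geometries from B3LYP-D3(BJ)/def2-SVP in the gas phase, with each barrier counted from the separated molecules, wherever nothing else is named. What is at stake over the whole step? The calculation arrives at a reaction energy that comes to -103.9 kcal/mol in electronic energy between the separate, relaxed molecules of the two sides at ωB97M-V/def2-TZVP//B3LYP-D3(BJ)/def2-SVP in the gas phase.

How high is the saddle point? The first figure to look at is a 2.2 kcal/mol barrier in electronic energy above the complex of the two partners at ωB97M-V/def2-TZVP//B3LYP-D3(BJ)/def2-SVP in the gas phase. The second figure is a -2.0 kcal/mol barrier in electronic energy above the separated molecules at ωB97M-V/def2-TZVP//B3LYP-D3(BJ)/def2-SVP in the gas phase. The blind forecast of 11.0 kcal/mol for the barrier in electronic energy above the separated molecules at ωB97M-V/def2-TZVP//B3LYP-D3(BJ)/def2-SVP in the gas phase came out 13.0 kcal/mol too high. The minus sign means that the saddle point lies below the separated molecules, which first bind to a complex 4.2 kcal/mol below them.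

What does bending the two molecules cost on the way there? The electronic distortion energy of partner A at B3LYP-D3(BJ)/def2-SVP in the gas phase, 2.2 kcal/mol, is smaller than that of partner B, 4.5 kcal/mol. Set beside that stands an electronic interaction energy of -10.9 kcal/mol between the two distorted partners at the transition state at B3LYP-D3(BJ)/def2-SVP in the gas phase.

And the orbitals? Partner A brings the HOMO of partner A at -4.0 eV at B3LYP-D3(BJ)/def2-SVP and the LUMO of partner A at -0.1 eV at B3LYP-D3(BJ)/def2-SVP. Partner B brings the HOMO of partner B at -6.6 eV at B3LYP-D3(BJ)/def2-SVP and the LUMO of partner B at 1.3 eV at B3LYP-D3(BJ)/def2-SVP. Pairing them across the two molecules, you find that the gap from the HOMO of partner B to the LUMO of partner A at B3LYP-D3(BJ)/def2-SVP, 6.6 eV, is larger than the gap from the HOMO of partner A to the LUMO of partner B at B3LYP-D3(BJ)/def2-SVP, 5.3 eV.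

Now the saddle point itself, which has a single imaginary frequency of 156i cm-1. What moves in that mode? Of the stretching of the two forming bonds in the imaginary mode, C8-C4 makes up 55%. Next, the geometry: the optimised structure has a C8-C4 distance of 2.62 Å at the transition state. The forecast of 2.55 Å for C8-C4 came out 0.07 Å too short, which counts as a hit. The other forming bond sits at a C2-C5 distance of 2.74 Å. On the bond at C5, the forecast of 2.25 Å for C2-C5 came out 0.49 Å too short. The guess that C2-C5 would be the shorter of the two distances does not hold. For scale, you can set these beside a C8-C4 distance of 1.53 Å at the product end of the path and a C2-C5 distance of 1.52 Å.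

Two more kinds of number come next. The bond orders are of Wiberg's kind, in the IAO basis and the charges are IAO charges, at B3LYP-D3(BJ)/def2-SVP. Where has the charge gone by this point? Partner A has given up 0.11 e of charge at the transition state, and partner B has taken up 0.11 e of charge at the transition state.

How far have the bonds come? The new bonds stand at a C8-C4 bond order of 0.13 at the transition state and a C2-C5 bond order of 0.13. The alkyne carbons show a C4-C5 bond order of 2.62. Within the three-atom unit you read a C8-N7 bond order of 1.35 and a C2-N7 bond order of 1.37. Counted as progress, C8-C4 has covered 12% of the way to its product bond order, and C2-C5 has covered 11% of the way to its product bond order. So where on the path does this saddle point stand? The two forming bonds have made 12% of their change in bond order on average. The blind forecast that the transition state would be early holds: this is an early transition state.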